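At the reactant end of the path, before any bond has started to change, there is one open-chain molecule, with its reacting atoms linked in a single chain. The step as drawn, from that molecule to its isomer, is `COC[C:8]#[N+:6][N-:3][C:7](c1ccccc1)=[O:2]>>COC[c:8]1[n:6][n:3][c:7](-c2ccccc2)[o:2]1`. As drawn, from left to right, this step is a ring closure of an N-acyl nitrile imine to a 1,3,4-oxadiazole.

What does the reactant hold? Read along the chain of `COC[C:8]#[N+:6][N-:3][C:7](c1ccccc1)=[O:2]`. C8 is triply bonded to N6, N6 is joined to N3, N3 is joined to C7, and C7 is doubly bonded to O2. N6 carries the formal positive charge and N3 the formal negative charge. Five atoms make up this chain: C8, N6, N3, C7 and O2.

Which groups sit on those atoms? C8 bears a methoxymethyl group: a methylene carbon joined to C8, then an ether oxygen, then a methyl group. That ether oxygen has no label and stands outside the bond changes. C7 bears a phenyl group, attached through one ring carbon. N6 and N3 carry no substituent, and O2 is bonded to C7 alone. Neither C8 nor C7 bears a hydrogen.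

Does anything enter or leave? Nothing does: one molecule goes in, one comes out, and every atom of the reactant stands in the product.

Which bond is new? O2 and C8 are the two ends of the chain. One bond forms, C8-O2, and it closes the chain into a five-membered ring of C8, N6, N3, C7 and O2. None of the bonds in the chain breaks.

What becomes of the other bonds in the chain? C7-O2, double as drawn in the reactant, drops to a single bond. N3-C7, single as drawn in the reactant, gains double-bond character. C8-N6 is triple as drawn in the reactant and a ring bond in the product. The nitrogen-nitrogen bond stays in place as a ring bond.

What stands at the other end of the path? The product, `COC[c:8]1[n:6][n:3][c:7](-c2ccccc2)[o:2]1`, carries the methoxymethyl group on C8 and the phenyl group on C7, and it is drawn with no formal charges.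

How far has the new bond C8-O2 come at the saddle point?

At B3LYP-D3(BJ)/def2-SVP in the gas phase: electronic energies, counted from the minimum at the reactant end of the path; a bond's progress is the share made of its change in Wiberg bond order between the path's two ends. 7.0 kcal/mol up to the saddle point, -29.9 kcal/mol from end to end of the path. The saddle point in numbers: C8-O2 2.31 Å (bond order 0.21). There the forming bond has come 16% of its way; in its class, 97 steps computed alike, the median is 16% and eight of ten lie between 15% and 17%: this step lies at that median. Of these steps the half with a reaction energy of -31.8 kcal/mol or under has its saddle points at a median of 16%, the other half at 16%: within a point of each other: in this class the two halves do not part; this step is of the less downhill half. Three classes computed alike, in the order of their median reaction energies, each with that median and with the median of how far the bonds have come at its saddle points: 229 steps of the kind a 1,3-dipolar cycloaddition of a nitrone to an alkyne: -43.2 kcal/mol, 31%; this step's own class, 97 steps: -31.8 kcal/mol, 16%; 160 steps of the kind a loss of dihydrogen from a five-membered ring (a 1,4-elimination across the ring): +9.0 kcal/mol, 46%. In this step's class the bonds have come within one point of the class's median in eight of ten or more of the steps: so much to allow for on a next step of the class. B3LYP-D3(BJ)/def2-SVP puts this step's reaction energy too high: on the same geometries ωB97M-V/def2-TZVP gives -39.3 kcal/mol. At ωB97M-V/def2-TZVP the median reaction energy for this step's class would be about -41 kcal/mol in place of -31.8 kcal/mol.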